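`COc1ccccc1[C:9](=O)[O:2]/[CH:3]=[N:1]/C`

Which of the bonds N1-C9 and O2-C9 has to be made, and which broken, in `COc1ccccc1[C:9](=O)[O:2]/[CH:3]=[N:1]/C>>COc1ccccc1[C:9](=O)[N:1](C)[CH:3]=[O:2]`?

The step drawn here, read from left to right, is a Mumm rearrangement.

N1-C9 is the new bond on the product side, and O2-C9 is the bond that is gone. Both belong to C9, the carbonyl carbon of an aromatic acyl group.

What is the molecule on the left? It is a single molecule with the ortho-methoxybenzoyl group on O2. O2 is bonded to C3, a carbon with one hydrogen, and C3 is double-bonded to N1, which bears a methyl group.

What is the molecule on the right? It is again a single molecule, an imide. N1 holds the benzoyl group, the methyl group and C3, and C3 with O2 makes up a formyl group.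

What becomes of the links between C3 and its two neighbours, N1 and O2? C3-N1 drops to a single bond, and C3-O2 rises to a double bond.

Where does the methoxy group stand on the ring? It stands on the ring carbon next to the one that bears C9.

Everything here is at B3LYP-D3(BJ)/def2-SVP in the gas phase, the geometries and harmonic frequencies too; each reaction energy is the difference between the reactant and the product, each at its lowest located minimum: what the product side has, less what the reactant side has; in this class one molecule becomes another.

For this step the calculation gives a reaction energy of -20.3 kcal/mol in electronic energy and of -19.6 kcal/mol with zero-point energy: its correction is +0.7 kcal/mol.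

Every vibration keeps some energy even at absolute zero, its zero-point energy; the number of molecules stays the same, so no free motion is traded for vibration: the correction comes from vibrations that have grown stiffer or softer.

Over 14,077 computed steps of every class in which one molecule becomes another (up to 26 non-hydrogen atoms), the corrections have their median at 0.0 kcal/mol; -0.9 kcal/mol to +1.8 kcal/mol holds four in five; for any such step of a class not counted here the electronic reaction energy stands as the estimate; margin 1.8 kcal/mol.

In this class by itself 147 steps are counted: a median correction of +0.9 kcal/mol, with four in five from +0.4 kcal/mol to +1.1 kcal/mol; the step told here stands inside that range.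

To estimate the reaction energy with zero-point energy of a further step of this class, add 0.9 kcal/mol to its electronic reaction energy and allow 0.5 kcal/mol (how far that range reaches from its median); what the margin covers is the correction's spread, not the error of a reaction energy.

Here the rule by the count of molecules leaves -20.3 kcal/mol as it stands, and the calculation gives -19.6 kcal/mol: a gap of 0.7 kcal/mol, inside that rule's margin of 1.8 kcal/mol.

The class's rule yields -20.3 kcal/mol plus 0.9 kcal/mol, that is -19.4 kcal/mol, and leaves 0.2 kcal/mol to the computed -19.6 kcal/mol: inside the class's margin of 0.5 kcal/mol; the nearer estimate is the class's.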